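Let us put on the board what the forecaster could see, and what it could not. It had the open diene `C[C:2](=[CH2:8])/[CH:6]=[CH:9]/C` and the ring product `C[C:2]1=[CH:6][C@@H:9](C)[CH2:8]1`, the list of the bonds that change, the level and the medium. It had no energy, no length and no bond order from the calculation.

We read the drawing ourselves. C8 is the methylene end on C2, and C2 carries a methyl group. C9 is the other terminus, joined to C6, and it also carries a methyl group. C9-C8 forms, so a ring closes. C2-C8 drops to a single bond, C6-C9 drops to a single bond, and C2-C6 rises to a double bond. No bond breaks. The product ring has four atoms.

Now the retold reasoning. The forecaster reasoned that the closure gives up the conjugation of the open chain and that the small ring would be costly to build. It expected the product to lie above the reactant. The forecaster concluded that the transition state should therefore look like the product, with the new bond expected to be rather short at that point and still longer than a finished single bond. The forecaster thought the two methyl groups would change the cost only slightly. It reasoned that the barrier is counted from the extended conformer, so the twist into the closing shape should add something on top. A high barrier was what it expected.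

We turn to the geometry of the saddle point. The optimised structure has C9-C8 measuring 2.16 Å at the transition state, and the vibrational analysis there shows a single imaginary frequency of 615i cm-1. On that distance, the blind forecast of 2.15 Å for C9-C8 at the transition state was 0.01 Å too short, which counts as a hit. For reference, the closed ring has C9-C8 measuring 1.57 Å at the product end of the path.

Next we ask how high the climb is, and we need a convention for that: the level is M06-2X/def2-TZVP//B3LYP-D3(BJ)/def2-SVP in the gas phase and the energies are given in electronic energy, unless something else is named; a barrier is counted from the minimum at the reactant end of the path. We look across the functionals: on the geometries optimised at B3LYP-D3(BJ)/def2-SVP, the saddle point's and those of the minima on both sides, the barrier in electronic energy above the minimum at the reactant end of the path in the gas phase comes to 42.5 kcal/mol at B3LYP-D3(BJ)/def2-SVP, 42.8 kcal/mol at ωB97M-V/def2-TZVP and 44.0 kcal/mol at M06-2X/def2-TZVP. The blind forecast of 42.0 kcal/mol for the barrier in electronic energy above the minimum at the reactant end of the path at M06-2X/def2-TZVP//B3LYP-D3(BJ)/def2-SVP in the gas phase was 2.0 kcal/mol too low, which counts as a hit. The other end of the path comes with a 7.2 kcal/mol reaction energy in electronic energy between the minima at the two ends of the path at M06-2X/def2-TZVP//B3LYP-D3(BJ)/def2-SVP in the gas phase.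

What remains is how far the bonds have come at the top. A word on definitions: the charges are IAO charges and the bond orders are of Wiberg's kind, in the IAO basis, at B3LYP-D3(BJ)/def2-SVP. Around the ring of four reacting atoms we find C9-C8 with a bond order of 0.60 at the transition state, C2-C8 with a bond order of 1.34 and C6-C9 with a bond order of 1.34. The bond across the middle is C2-C6 with a bond order of 1.55. Expressed as progress, C9-C8 has covered 57% of the way to its product bond order. As to where on the path the saddle point stands, the blind forecast that the transition state would be late does not hold: the transition state is central.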